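Which of the several numbers I keep seeing quoted for one saddle point is the barrier?

Let us start with the molecule, before any number. In `Fc1cc[c:7](=[O:9])[nH:1]n1`, N1 carries H1, and its ring neighbour C7 carries O9 as a carbonyl oxygen. N1 is also bonded to the second ring nitrogen, and the fluorine stands on the ring carbon beyond that nitrogen. The other partner is a water molecule, `[OH2:5]`, with O5 marked; H5 is one of its hydrogens. Now the whole step as drawn: `Fc1cc[c:7](=[O:9])[nH:1]n1.[OH2:5]>>Fc1cc[c:7]([OH:9])[n:1]n1.[OH2:5]`.

Read across the arrow. The H1-O5 and O9-H5 bonds form, while the H1-N1 and O5-H5 bonds break. C7-O9 drops to a single bond. In the product `Fc1cc[c:7]([OH:9])[n:1]n1`, O9 carries the former H5 and N1 carries no hydrogen. The hydrogen that leaves N1 is a different one from the hydrogen that arrives at O9.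

As drawn, from left to right, this step is a tautomerisation by a 1,3-proton shift over one relay molecule.

How high is the pass between these two ends? How far does the number move with the kind of energy, with the method and with the medium? And where does the path end? To speak of any energy at all, we have to fix our terms. The setting, unless another is named: electronic energy, ωB97M-V/def2-TZVP//B3LYP-D3(BJ)/ma-def2-SVP (with p functions on hydrogen), a conductor-like polarizable continuum model of water, with a barrier measured from the separated molecules; the geometries were optimised in that medium too.

On those terms, the calculation finds a 13.2 kcal/mol barrier in electronic energy above the separated molecules at ωB97M-V/def2-TZVP//B3LYP-D3(BJ)/ma-def2-SVP (with p functions on hydrogen) in a conductor-like polarizable continuum model of water. Now we climb the ladder of energy kinds, keeping the same saddle point. The next rung is an 11.1 kcal/mol barrier in electronic energy with zero-point energy above the separated molecules at ωB97M-V/def2-TZVP//B3LYP-D3(BJ)/ma-def2-SVP (with p functions on hydrogen) in a conductor-like polarizable continuum model of water. The enthalpy of activation is the difference in heat content between the saddle point and the separated molecules, with vibrational and thermal motion and the pressure-volume term counted in. For this step, that rung is a 9.6 kcal/mol barrier in enthalpy above the separated molecules at ωB97M-V/def2-TZVP//B3LYP-D3(BJ)/ma-def2-SVP (with p functions on hydrogen) in a conductor-like polarizable continuum model of water. Then comes a 20.9 kcal/mol barrier in free energy (harmonic, 1 atm) above the separated molecules at ωB97M-V/def2-TZVP//B3LYP-D3(BJ)/ma-def2-SVP (with p functions on hydrogen) in a conductor-like polarizable continuum model of water. Treating the low modes another way yields a 20.9 kcal/mol barrier in free energy (low modes after Grimme, 1 atm) above the separated molecules at ωB97M-V/def2-TZVP//B3LYP-D3(BJ)/ma-def2-SVP (with p functions on hydrogen) in a conductor-like polarizable continuum model of water. The standard state is the last choice on the ladder, and here we reach a 19.0 kcal/mol barrier in free energy (harmonic, 1 M) above the separated molecules at ωB97M-V/def2-TZVP//B3LYP-D3(BJ)/ma-def2-SVP (with p functions on hydrogen) in a conductor-like polarizable continuum model of water. Its partner on the same ladder is a 19.1 kcal/mol barrier in free energy (low modes after Grimme, 1 M) above the separated molecules at ωB97M-V/def2-TZVP//B3LYP-D3(BJ)/ma-def2-SVP (with p functions on hydrogen) in a conductor-like polarizable continuum model of water.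

Now hold the geometries still and change the method. Keeping the structures of the saddle point and of the minima on both sides as B3LYP-D3(BJ)/ma-def2-SVP (with p functions on hydrogen) gave them, the barrier in electronic energy above the separated molecules in a conductor-like polarizable continuum model of water is 11.9 kcal/mol at B3LYP-D3(BJ)/ma-def2-SVP (with p functions on hydrogen), 12.4 kcal/mol at B3LYP-D3(BJ)/def2-TZVP, 11.4 kcal/mol at M06-2X/def2-TZVP and 13.2 kcal/mol at ωB97M-V/def2-TZVP.

What does the medium do? Start with one comparison: the barrier, counted from the separated molecules, rises by 6.2 kcal/mol on the way from the gas phase into a conductor-like polarizable continuum model of dichloromethane, at B3LYP-D3(BJ)/ma-def2-SVP (with p functions on hydrogen), both on the geometries optimised in a conductor-like polarizable continuum model of water, in electronic energy. A second comparison runs the same way: the barrier, counted from the separated molecules, rises by 6.8 kcal/mol on the way from the gas phase into a conductor-like polarizable continuum model of acetonitrile, at B3LYP-D3(BJ)/ma-def2-SVP (with p functions on hydrogen), both on the geometries optimised in a conductor-like polarizable continuum model of water, in electronic energy. The third completes the set: the barrier, counted from the separated molecules, rises by 7.0 kcal/mol on the way from the gas phase into a conductor-like polarizable continuum model of water, at B3LYP-D3(BJ)/ma-def2-SVP (with p functions on hydrogen), both on the geometries optimised in a conductor-like polarizable continuum model of water, in electronic energy.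

So where does the step lead? The path closes with a reaction energy that comes to 6.8 kcal/mol in electronic energy between the minima at the two ends of the path at B3LYP-D3(BJ)/ma-def2-SVP (with p functions on hydrogen) in a conductor-like polarizable continuum model of water. The calculation also has a reaction energy that comes to 4.8 kcal/mol in electronic energy between the minima at the two ends of the path at ωB97M-V/def2-TZVP//B3LYP-D3(BJ)/ma-def2-SVP (with p functions on hydrogen) in a conductor-like polarizable continuum model of water.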